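Which number should I quote as the barrier of this step?

Two bonds have to change in `C[N:6]([C:4](c1ccco1)=[O:5])[Si:2](C)(C)C>>C/[N:6]=[C:4](\c1ccco1)[O:5][Si:2](C)(C)C`: Si2-O5 forms and Si2-N6 breaks. In the same step N6-C4 rises to a double bond and C4-O5 drops to a single bond. The furan ring on C4 and the methyl group on N6 are untouched as drawn. As drawn, from left to right, this step is a 1,3-shift of a silyl group from nitrogen to oxygen.

Your question has several correct answers, all for one and the same saddle point. How high does that saddle point stand? Does its height depend on the kind of energy we quote? And from which minimum do we count? Let us take these one at a time, beginning with the bare electronic energy.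

Barriers are counted from the reactant at its lowest located minimum; unless something else is named they are given in electronic energy, in the gas phase, at ωB97M-V/def2-TZVP//B3LYP-D3(BJ)/def2-SVP. On this footing the step has a 14.3 kcal/mol barrier in electronic energy above the reactant at its lowest located minimum at ωB97M-V/def2-TZVP//B3LYP-D3(BJ)/def2-SVP in the gas phase.

Now go from one kind of energy to the next. With zero-point energy included, the calculation arrives at a 13.5 kcal/mol barrier in electronic energy with zero-point energy above the reactant at its lowest located minimum at ωB97M-V/def2-TZVP//B3LYP-D3(BJ)/def2-SVP in the gas phase.

The enthalpy of activation is the enthalpy of the saddle point minus the enthalpy of the starting minimum. Here that quantity comes out as a 13.3 kcal/mol barrier in enthalpy above the reactant at its lowest located minimum at ωB97M-V/def2-TZVP//B3LYP-D3(BJ)/def2-SVP in the gas phase.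

Free energy is the next kind, and it comes in several versions. The harmonic treatment yields a 14.0 kcal/mol barrier in free energy (harmonic, 1 atm) above the reactant at its lowest located minimum at ωB97M-V/def2-TZVP//B3LYP-D3(BJ)/def2-SVP in the gas phase. Handling the low modes after Grimme yields a 13.8 kcal/mol barrier in free energy (low modes after Grimme, 1 atm) above the reactant at its lowest located minimum at ωB97M-V/def2-TZVP//B3LYP-D3(BJ)/def2-SVP in the gas phase.

The standard state is the remaining choice. With the harmonic treatment, the new standard state brings a 14.0 kcal/mol barrier in free energy (harmonic, 1 M) above the reactant at its lowest located minimum at ωB97M-V/def2-TZVP//B3LYP-D3(BJ)/def2-SVP in the gas phase. With the low modes after Grimme, it brings a 13.8 kcal/mol barrier in free energy (low modes after Grimme, 1 M) above the reactant at its lowest located minimum at ωB97M-V/def2-TZVP//B3LYP-D3(BJ)/def2-SVP in the gas phase.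

Now for the starting point of the count. Every figure so far stands above the reactant at its lowest located minimum. The path also has a minimum at its reactant end, and a barrier can be counted from there. Here the step has a 14.3 kcal/mol barrier in electronic energy above the minimum at the reactant end of the path at ωB97M-V/def2-TZVP//B3LYP-D3(BJ)/def2-SVP in the gas phase.

Where does the step lead? The path shows a 2.9 kcal/mol reaction energy in electronic energy between the minima at the two ends of the path at B3LYP-D3(BJ)/def2-SVP in the gas phase. It also shows a 1.2 kcal/mol reaction energy in electronic energy between the minima at the two ends of the path at ωB97M-V/def2-TZVP//B3LYP-D3(BJ)/def2-SVP in the gas phase.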